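`C[C:1](C)=[C:7]=O.C[C:3](C)=[C:9]=O`

Each starting molecule has two methyl groups on one carbon, C1 in the first and C3 in the second, and that carbon is double-bonded to a neighbour, C7 or C9, which in turn is double-bonded to an oxygen. The methyl groups are the only substituents, and the hydrogens all belong to them. The two partners are one and the same compound, dimethylketene, `CC(C)=C=O`; the labels just tell the two copies apart. Written out with those labels, the reaction is `C[C:1](C)=[C:7]=O.C[C:3](C)=[C:9]=O>>C[C:1]1(C)[C:7](=O)[C:3](C)(C)[C:9]1=O`.

Now walk across the arrow, atom by atom. Every carbon and oxygen of both partners is still there in the product, `C[C:1]1(C)[C:7](=O)[C:3](C)(C)[C:9]1=O`, and no by-product appears. C1 now has a bond to C9, and C3 now has a bond to C7, so the methyl-bearing carbon of each partner joins the oxygen-bearing carbon of the other. Two bonds form, C1-C9 and C7-C3. C1-C7 drops to a single bond, and C3-C9 drops to a single bond. Both carbon-oxygen double bonds stay as drawn, and so do all the bonds to the methyl groups.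

The product is a four-membered ring of carbons with two ketone groups in it. Going round the ring you meet C1, C7, C3, C9 and then C1 again, so the ketone carbons alternate with the carbons that carry the methyl groups. Each of C1 and C3 ends up with four carbon neighbours: two methyl groups and two ring carbons. Each of C7 and C9 keeps its oxygen and now has C1 and C3 as neighbours. The practical question is plain: how high is the barrier to making this ring from two copies of the same molecule?

No structure was relaxed in a solvent: each number there rests on single points at the gas-phase geometries and is set against the gas phase; energies are electronic, at B3LYP-D3(BJ)/def2-SVP, the barrier counted from the complex of the two partners; 0.5 kcal/mol or less counts as about the same. The calculation finds a barrier of 20.5 kcal/mol in the gas phase for this step. In the conductor-like model acetonitrile lowers the barrier by 6.0 kcal/mol and toluene lowers it by 3.1 kcal/mol. In SMD acetonitrile lowers the barrier by 6.0 kcal/mol and toluene lowers it by 2.6 kcal/mol. For each solvent the two continuum models, the conductor-like one and SMD, give barriers within 0.5 kcal/mol of each other. Charges are IAO charges. The labelled atoms are C1 and C3, which carry the methyl groups, and C7 and C9, which carry the oxygens; at them C1-C9 and C7-C3 form, and C1-C7 and C3-C9 drop to single bonds. The labelled atoms bear 0.19 e less charge, whatever its sign, at the transition state than at the reactant end of the path. Of every 100 steps computed alike whose labelled atoms bear over 0.10 e less charge, signs aside, at the transition state, acetonitrile in the conductor-like model lowers the barrier in 31, leaves it about the same in 36 and raises it in 33: this step is one of the 31 with the lower barrier; in SMD acetonitrile lowers this step's barrier.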